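`N#Cc1cccc([C:5]2=[CH:8][CH2:9][CH:1]=[CH:4][CH2:11]2)c1`

Let us begin at the six-membered ring, where a phenyl ring with a cyano group meta to the junction sits on C5, right next to the reacting carbon C11, as you can read in the drawing: `N#Cc1cccc([C:5]2=[CH:8][CH2:9][CH:1]=[CH:4][CH2:11]2)c1>>N#Cc1cccc(-[c:5]2[cH:8][cH:9][cH:1][cH:4][cH:11]2)c1.[H][H]`.

As drawn, from left to right, this step is a loss of dihydrogen from a cyclohexa-1,4-diene to an arene.

Which atoms make up the ring that reacts? Walk round it and you meet C5, C8, C9, C1, C4 and C11. The two double bonds of the reactant are C8-C5 and C4-C1. C9 and C11 are the two methylene carbons, and they stand opposite each other, with two ring carbons on either side.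

What sits at these carbons? C9 carries H9 and a second hydrogen, and its neighbours C8 and C1 carry one hydrogen each. C11 carries H11 and a second hydrogen; its neighbours are C4, with one hydrogen, and C5, with the aryl group and no hydrogen. The cyano group stands on the other ring, and no atom of that ring is among the atoms that change their bonds.

Which bonds change? Two bonds break, H9-C9 and C11-H11, and one bond forms, H9-H11, which joins one hydrogen from each methylene carbon into the second product, `[H][H]`. And the ring? C9-C8, C9-C1, C5-C11 and C11-C4, all drawn single in the reactant, gain double-bond character, while C8-C5 and C4-C1, drawn double, give up double-bond character.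

What is new in `N#Cc1cccc(-[c:5]2[cH:8][cH:9][cH:1][cH:4][cH:11]2)c1`? The six carbons now form a benzene ring, joined to the cyano-bearing ring at C5, and each of the other five ring atoms bears one hydrogen.

B3LYP-D3(BJ)/def2-SVP, gas phase, for energies, geometries and harmonic frequencies alike; in this class one molecule passes through the saddle point, and both barriers count from the reactant at its lowest located minimum.

Added here is the change in zero-point energy, the energy that a molecule's vibrations keep even at absolute zero.

In electronic energy 46.4 kcal/mol, with zero-point energy 41.8 kcal/mol: this reaction's correction comes to -4.6 kcal/mol.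

Four in five of 74 counted reactions of the class show a correction from -5.0 kcal/mol to -4.4 kcal/mol, median -4.6 kcal/mol.

Taking 4.6 kcal/mol off the electronic barrier of each of these reactions gave the one with zero-point energy to within 0.4 kcal/mol in at least four cases in five: the margin to keep.

46.4 kcal/mol less 4.6 kcal/mol leaves 41.8 kcal/mol; computed: 41.8 kcal/mol; the gap, 0.0 kcal/mol, lies inside the margin.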